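In `Cl[C:1]1=[CH:7]C[CH:2]=[CH:3]1.N#C[C:9]#[C:4]C#N>>N#C[C:9]1=[C:4](C#N)[C@H:2]2C[C@@H:7]1[C:1](Cl)=[CH:3]2`, the bonds to be made are C7-C9 and C2-C4, and the bonds that change their order are C1-C3, C7-C1, C3-C2 and C9-C4. The step drawn here, read from left to right, is a Diels-Alder reaction with an alkyne as the dienophile. The diene `Cl[C:1]1=[CH:7]C[CH:2]=[CH:3]1` is a five-membered ring of carbon atoms. The ring runs from C1 to C7, on to an unlabelled methylene carbon, then to C2 and C3, and back to C1. Its two double bonds are C7-C1 and C3-C2, and the single bond C1-C3 joins them. The ends of the diene are C7 and C2: each bears one hydrogen, and each is bonded to the methylene carbon. The inner diene carbon C1 bears the chlorine atom, and the inner diene carbon C3 bears a hydrogen. The dienophile `N#C[C:9]#[C:4]C#N` has its triple bond between C9 and C4, and each of these two carbons bears one cyano group. In the reaction, C7 bonds to C9 and C2 bonds to C4. C7-C1 and C3-C2 each drop to a single bond, C1-C3 rises to a double bond, and C9-C4 drops from a triple to a double bond. At the saddle point the reacting atoms C1, C3, C2, C4, C9 and C7 form a ring of six atoms. The product `N#C[C:9]1=[C:4](C#N)[C@@H:2]2[CH:3]=[C:1](Cl)[C@H:7]1C2` contains a new six-membered ring, and the methylene carbon now stands as a bridge of a single carbon between C2 and C7. Each of these two bridgehead atoms bears one hydrogen. The new double bond C9-C4 bears the two cyano groups, and the new double bond C1-C3 bears the chlorine atom on C1. On geometries from B3LYP-D3(BJ)/def2-SVP throughout: electronic energies in the gas phase, with barriers from the separated molecules. 16.3 kcal/mol at B3LYP/def2-SVP, 7.2 kcal/mol at B3LYP-D3(BJ)/def2-SVP: this step's barrier moves by -9.1 kcal/mol between the two. Eight of ten of the 78 steps of its class computed alike show a move between -9.8 kcal/mol and -7.3 kcal/mol, with a median of -8.5 kcal/mol: this step lies inside that span. Add the class's median to a barrier at B3LYP/def2-SVP: in eight of ten or more of these steps the sum lay within 1.3 kcal/mol of the barrier at B3LYP-D3(BJ)/def2-SVP; on a next step of the class allow for as much. For this step the sum is 7.8 kcal/mol and the barrier at B3LYP-D3(BJ)/def2-SVP 7.2 kcal/mol: 0.6 kcal/mol apart, within the allowance; taken as it is, the barrier at B3LYP/def2-SVP misses that at B3LYP-D3(BJ)/def2-SVP by 9.1 kcal/mol; this step is one of the 78 steps counted.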